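Start with the groups around the reacting atoms in `CC/[CH:2]=[N+:8](/C)[CH2-:1].CO/[CH:9]=[CH:5]/C>>CC[C@@H:2]1[N:8](C)[CH2:1][C@@H:5](C)[C@@H:9]1OC`. The step drawn here, read from left to right, is a 1,3-dipolar cycloaddition of an azomethine ylide to an alkene. What does the ylide look like? It is a chain of three atoms, C2, N8 and C1, with a positive formal charge on N8 and a negative formal charge on C1. C2 carries an ethyl group and one hydrogen, and it is drawn with a double bond to N8. N8 also carries a methyl group, and C1 is a methylene end with two hydrogens. And the alkene? Its two carbons each carry one hydrogen and one group: a methoxy group on C9 and a methyl group on C5. Which bonds change? C2-C9 forms, between the carbon with the ethyl group and the carbon with the methoxy group. C1-C5 forms, between the methylene end and the carbon with the methyl group. C2-N8 drops to a single bond, and C9-C5 drops to a single bond. What is new in the product? It has a five-membered ring of N8, C2, C9, C5 and C1, N8 and C1 bear no formal charge, and C2, C9 and C5 are drawn as stereocentres.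

One level throughout, B3LYP-D3(BJ)/def2-SVP, geometries and harmonic frequencies included; 298.15 K, ideal gases at 1 atm each; in this class two molecules meet at the saddle point; each barrier is taken from the separated molecules. The transition state computed for this step is the endo one; the exo one lies lower in energy. Endo and exo go by the alkene's methyl group here, and not by its ether group. Zero-point energy, thermal enthalpy and entropy all change on the way up; the first two changes, and minus the temperature times the third, make the electronic barrier a free energy of activation. This step has an electronic barrier of 3.5 kcal/mol; in free energy it stands at 18.6 kcal/mol: a correction of +15.1 kcal/mol. Two molecules become one unit at the saddle point, so free motion turns into vibration: the entropy term alone comes to +14.0 kcal/mol. With 170 of the class's steps counted the median correction is +14.3 kcal/mol; four in five range from +13.3 kcal/mol to +15.2 kcal/mol; the step told here lies inside that range. With 14.3 kcal/mol added, the electronic barrier met the barrier in free energy within 1.0 kcal/mol in at least four of five counted steps; the same serves for a further step of the class. Applied here the rule yields 17.8 kcal/mol, the calculation 18.6 kcal/mol; that leaves 0.8 kcal/mol, which is inside the margin.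

How often such an estimate holds was counted on some computed cases of the class; for further cases it may hold less often.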